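Question: in the step `C[C@H:7]([CH:8]=[CH2:4])[CH2:9][C:5](c1ccccc1)=[CH2:1]>>C/[CH:7]=[CH:8]\[CH2:4][CH2:1][C:5](c1ccccc1)=[CH2:9]`, where C4-C1 has to be made and C7-C9 has to be broken, what happens at the labelled atoms, and what barrier does the calculation give for it?

The step drawn here, read from left to right, is a Cope rearrangement.

The reactant is an open-chain hydrocarbon with two carbon-carbon double bonds, C4-C8 and C5-C1, and the chain C4, C8, C7, C9, C5, C1 runs through six carbons. C4 and C1 are the methylene ends of that chain, each bearing two hydrogens. C8 bears one hydrogen and joins the double bond at C4 to C7. C7 is the stereocentre of the reactant: it carries a methyl group, a hydrogen, C8 and C9. C9 is a methylene group between C7 and C5, and C5 carries the phenyl group and no hydrogen. The phenyl group and the methyl group stand outside the chain of reacting atoms.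

C4-C1 forms between the two methylene ends, and C7-C9, the middle bond of the chain, breaks. Four further bonds change their order: C4-C8 drops to a single bond, C5-C1 drops to a single bond, C8-C7 rises to a double bond and C9-C5 rises to a double bond. At the saddle point the six reacting atoms form a ring in the shape of a chair.

The product is again an open-chain hydrocarbon with two double bonds, now C8-C7 and C9-C5. The methyl group on C7 and C4 on C8 are drawn on the same side of the new double bond, the stereocentre at C7 is gone, C4 and C1 are linked methylene groups, and C9 is the new methylene end on C5.

Counted from the reactant at its lowest located minimum: electronic energies, gas phase, geometries from B3LYP-D3(BJ)/def2-SVP throughout. From M06-2X/def2-TZVP to ωB97M-V/def2-TZVP this step's barrier goes from 34.8 kcal/mol to 37.4 kcal/mol: by +2.6 kcal/mol. The 506 steps of its class computed alike show +2.2 kcal/mol in the median for that change, eight of ten between +1.8 kcal/mol and +2.8 kcal/mol: this step lies inside that span. For a next step of this class computed alike: add the class's median to the barrier at M06-2X/def2-TZVP and allow for 0.6 kcal/mol: so near the sum came to the barrier at ωB97M-V/def2-TZVP in eight of ten or more of these steps. This step's own sum, 37.0 kcal/mol, misses its barrier at ωB97M-V/def2-TZVP by 0.4 kcal/mol: within the allowance.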